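Start with the ring in which the bonds change, and with what can be checked in the drawing: `N#Cc1ccc([N:6]=[N+:7]=[N-:2])cc1.N#CC[CH:3]=[CH2:1]>>N#CC[C@@H:3]1[N:6](c2ccc(C#N)cc2)[N:7]=[N:2][CH2:1]1`. As drawn, from left to right, this step is a 1,3-dipolar cycloaddition of an azide to an alkene. At the saddle point the reacting atoms form a ring of five atoms: N6, N7 and N2 from `N#Cc1ccc(N=[N+]=[N-])cc1`, C3 and C1 from `C=CCC#N`.

What does the drawing settle? N6, the nitrogen that carries the benzene ring, ends up bonded to C3, the alkene carbon that carries the cyanomethyl group. N2, the terminal nitrogen, ends up bonded to C1, the methylene end. Two bonds form, N6-C3 and N2-C1. N6-N7 drops to a single bond, and C3-C1 drops to a single bond.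

The drawing carries no energy, though, and a sceptic wants to know where any energy comes from. The saddle point and the minima on both sides were optimised at B3LYP-D3(BJ)/def2-SVP. Every other level named here is a single point on those geometries. Three questions are open. How high is the barrier at the geometry's own level? What does each other level give? How far does each of those figures stand from the first one?

Unless something else is named, an energy here is an electronic energy at B3LYP-D3(BJ)/def2-SVP in the gas phase and a barrier is counted from the separated molecules. For the geometry's own level the calculation finds a barrier of 12.0 kcal/mol above the separated molecules, in electronic energy at B3LYP-D3(BJ)/def2-SVP in the gas phase.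

What remains once the dispersion term is left out? On the same geometries the figure comes to a barrier of 21.2 kcal/mol above the separated molecules, in electronic energy at B3LYP/def2-SVP//B3LYP-D3(BJ)/def2-SVP in the gas phase. And what does a change of basis set alone give? The answer here is a barrier of 9.7 kcal/mol above the separated molecules, in electronic energy at B3LYP-D3(BJ)/6-31G(d)//B3LYP-D3(BJ)/def2-SVP in the gas phase. Now another functional, on the basis set of the geometry: on those geometries it yields a barrier of 16.3 kcal/mol above the separated molecules, in electronic energy at ωB97X-D/def2-SVP//B3LYP-D3(BJ)/def2-SVP in the gas phase. That functional with another basis set brings a barrier of 17.1 kcal/mol above the separated molecules, in electronic energy at ωB97X-D/6-311+G(d,p)//B3LYP-D3(BJ)/def2-SVP in the gas phase.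

The product side needs the same check. What does each level give for the reaction energy? The geometry's own level has a reaction energy of -28.4 kcal/mol between the separate, relaxed molecules of the two sides, in electronic energy at B3LYP-D3(BJ)/def2-SVP in the gas phase. Next stands a reaction energy of -21.3 kcal/mol between the separate, relaxed molecules of the two sides, in electronic energy at B3LYP/def2-SVP//B3LYP-D3(BJ)/def2-SVP in the gas phase. The change of basis set brings a reaction energy of -30.8 kcal/mol between the separate, relaxed molecules of the two sides, in electronic energy at B3LYP-D3(BJ)/6-31G(d)//B3LYP-D3(BJ)/def2-SVP in the gas phase. The other functional has a reaction energy of -35.2 kcal/mol between the separate, relaxed molecules of the two sides, in electronic energy at ωB97X-D/def2-SVP//B3LYP-D3(BJ)/def2-SVP in the gas phase. Its other basis set gives a reaction energy of -32.2 kcal/mol between the separate, relaxed molecules of the two sides, in electronic energy at ωB97X-D/6-311+G(d,p)//B3LYP-D3(BJ)/def2-SVP in the gas phase.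

That leaves the third question, the distance of each barrier from the figure at the geometry's own level, taken in the same order. At B3LYP-D3(BJ)/def2-SVP, in electronic energy, the D3(BJ) dispersion term lowers the barrier, counted from the separated molecules, by 9.2 kcal/mol. For the change of basis set, in electronic energy in the gas phase, the change from B3LYP-D3(BJ)/def2-SVP to B3LYP-D3(BJ)/6-31G(d)//B3LYP-D3(BJ)/def2-SVP lowers the barrier, counted from the separated molecules, by 2.3 kcal/mol. Turning to the other functional, in electronic energy in the gas phase, the change from B3LYP-D3(BJ)/def2-SVP to ωB97X-D/def2-SVP//B3LYP-D3(BJ)/def2-SVP raises the barrier, counted from the separated molecules, by 4.3 kcal/mol. With its other basis set, in electronic energy in the gas phase, the change from B3LYP-D3(BJ)/def2-SVP to ωB97X-D/6-311+G(d,p)//B3LYP-D3(BJ)/def2-SVP raises the barrier, counted from the separated molecules, by 5.1 kcal/mol.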